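Bonds to break and bonds to rebuild, read off `COC(=O)[C@@H](C)[c:4]1[n:7][s:1][c:2](=O)[o:9]1>>COC(=O)[C@@H](C)[C:4]#[N+:7][S-:1].O=[C:2]=[O:9]`: C4-O9 and S1-C2 are the two that break, C4-N7 and C2-O9 are the two that change order. The step drawn here, read from left to right, is a loss of carbon dioxide from a 1,3,4-oxathiazol-2-one to a nitrile sulfide.

Start with the reactant, `COC(=O)[C@@H](C)[c:4]1[n:7][s:1][c:2](=O)[o:9]1`. It holds one five-membered ring, and going round it the atoms run C4, N7, S1, C2, O9 and back to C4. That makes two carbons, one nitrogen, one sulfur and one oxygen in the ring, with nitrogen and sulfur directly bonded to each other. C2 is the carbonyl carbon: it carries an exocyclic oxygen and stands between S1 and O9. C4 stands between N7 and O9 and carries the side chain. That side chain starts at a stereocentre, drawn with a defined configuration, which bears a hydrogen, a methyl group and a methyl ester group. The stereocentre and the ester group are drawn the same on both sides of the arrow, and the nitrogen-sulfur bond stays in place as well.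

Now the changes. C4-O9 breaks and S1-C2 breaks, and these two cuts divide the ring into two fragments. One fragment holds C2, O9 and the exocyclic oxygen: C2-O9 rises to a double bond, and this fragment is carbon dioxide, `O=C=O`. The other fragment holds C4, N7, S1 and the side chain, and it is the open-chain product `COC(=O)[C@@H](C)[C:4]#[N+:7][S-:1]`. Its new feature is the linear-drawn unit of carbon, nitrogen and sulfur: C4-N7 is drawn as a triple bond, N7 bears a formal positive charge, and S1 is a terminal atom with a formal negative charge. One molecule goes in and two come out.

Counted from the reactant at its lowest located minimum; in this class one molecule passes through the saddle point; all at B3LYP-D3(BJ)/def2-SVP, geometries and harmonic frequencies too, as an ideal gas at 298.15 K and 1 atm. A Gibbs free energy of activation adds to the electronic barrier the changes in zero-point energy, thermal enthalpy and, times minus the temperature, entropy. A correction of -3.5 kcal/mol leads from 35.0 kcal/mol in electronic energy to 31.5 kcal/mol in free energy. By itself the entropy term is -1.9 kcal/mol: on one molecule's way to the saddle point, translation and nearly all rotation stay as they were. In the 197 reactions counted for this class the median correction is -3.4 kcal/mol, four in five from -4.0 kcal/mol to -2.9 kcal/mol; here it lies inside that range. Taking 3.4 kcal/mol off the electronic barrier of each of these reactions gave the one in free energy to within 0.6 kcal/mol in at least four cases in five: the margin to keep. 35.0 kcal/mol less 3.4 kcal/mol leaves 31.6 kcal/mol; computed: 31.5 kcal/mol; the gap, 0.1 kcal/mol, lies inside the margin.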